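The bonds to be made and broken stand in the reaction `N[O:1][CH3:8].C[C:4](C)=[CH:6]N>>C[C:4](C)([O:1]N)[C@H:6](N)[CH3:8]`: C8-C6 forms, O1-C4 forms and C8-O1 breaks. This step is classed by the bonds that change in it: a carbon-carbon bond forms, a carbon-oxygen bond forms, a carbon-oxygen bond breaks and a carbon-carbon double bond becomes a single bond; the other members are steps that start from two molecules, taken from a public data set and computed anew, that share this pattern. The sorting looks at the changing bonds and at which of them share an atom, at nothing beyond in the molecules; the members hold up to 10 non-hydrogen atoms.

What are the two molecules? The first, `[CH3:8][O:1]N`, is a chain of three non-hydrogen atoms: an amino group on O1, and the methyl carbon C8 on the other side of O1. The second, `C[C:4](C)=[CH:6]N`, is an alkene whose double bond joins C4 to C6. C4 carries two methyl groups. C6 carries one hydrogen and an amino group.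

What else changes between them? C4-C6 drops to a single bond. At the saddle point the reacting atoms form a ring of four atoms: O1, C4, C6 and C8.

What is new in the product, `[CH3:8][C@@H:6](N)[C:4](C)(C)[O:1]N`? C4 now bears O1, with the amino group on that oxygen, beside its two methyl groups. C6 now bears C8 as a methyl group beside its amino group and its hydrogen, and it is drawn as a stereocentre.

How high is the barrier of this step in each of two calculations on one set of geometries?

Electronic energies in the gas phase, barriers from the separated molecules; both levels on geometries from B3LYP-D3(BJ)/def2-SVP. 77.3 kcal/mol at B3LYP/def2-SVP, 70.3 kcal/mol at B3LYP-D3(BJ)/def2-SVP: this step's barrier moves by -7.0 kcal/mol between the two. The class's own record, 179 steps computed alike: a median move of -6.4 kcal/mol, eight of ten from -8.1 kcal/mol to -5.2 kcal/mol: this step lies inside that span. For a next step computed alike expect the barrier at B3LYP-D3(BJ)/def2-SVP within 1.7 kcal/mol of its barrier at B3LYP/def2-SVP plus the class's median: eight of ten or more of the counted steps lay inside. If nothing is added, this step's barrier at B3LYP/def2-SVP is 7.0 kcal/mol off the one at B3LYP-D3(BJ)/def2-SVP; with the median added the sum reads 70.9 kcal/mol and misses by 0.6 kcal/mol: within the allowance. The 179 steps counted include this step.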